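`O=C(C(F)(F)F)[C:7]1=[CH:1][C:6](=O)[C@@H:8]1F`

Notes to self on this step. The four-membered ring holds C7, C1, C6 and C8. C8 carries the fluorine and one hydrogen, C6 is the ring carbonyl carbon, C1 carries a hydrogen, and C7 carries the trifluoroacetyl group. The reaction as drawn: `O=C(C(F)(F)F)[C:7]1=[CH:1][C:6](=O)[C@@H:8]1F>>O=C(C(F)(F)F)/[C:7]([CH:1]=[C:6]=O)=[CH:8]\F`. The step drawn here, read from left to right, is an electrocyclic ring opening of a cyclobutenone to a vinylketene. Reading the two sides against each other: C6-C8 breaks, C6-C1 rises to a double bond, C7-C8 rises to a double bond, and C1-C7 drops to a single bond.

What would one expect from these groups? The forecaster reasoned that the four-membered ring would supply the main drive for the opening. It mistakenly assumed that the fluorine on C8 would turn inward at small cost to the barrier; the drawn product has the fluorine trans to C1 and so turned outward, the direction that fluorine prefers. It thought that the trifluoroacetyl group would stay conjugated with the opening system, and it expected a normal barrier for a ring of this kind.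

The forecaster reasoned that losing the ring would release energy. It thought that turning the ketone carbonyl into a ketene would cost energy, and that fluorine would dislike its new unsaturated carbon. It expected conjugation with the trifluoroacetyl group to recover some of that, and it concluded that the open form would lie above the ring.

Convention for these notes: the level is ωB97M-V/def2-TZVP//B3LYP-D3(BJ)/def2-SVP in the gas phase and the energies are given in electronic energy, unless something else is named; a barrier is counted from the reactant at its lowest located minimum. The calculation puts the saddle point of the opening at a 26.0 kcal/mol barrier in electronic energy above the reactant at its lowest located minimum at ωB97M-V/def2-TZVP//B3LYP-D3(BJ)/def2-SVP in the gas phase. The blind forecast of 28.0 kcal/mol for the barrier in electronic energy above the reactant at its lowest located minimum at ωB97M-V/def2-TZVP//B3LYP-D3(BJ)/def2-SVP in the gas phase lies 2.0 kcal/mol over the calculated value and counts as a hit.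

Now the same saddle point in other kinds of energy. Adding the zero-point term leaves a 24.3 kcal/mol barrier in electronic energy with zero-point energy above the reactant at its lowest located minimum at ωB97M-V/def2-TZVP//B3LYP-D3(BJ)/def2-SVP in the gas phase. The enthalpy of activation is the enthalpy difference between the saddle point and the reactant, so it carries the thermal terms on top of the zero-point energy. That quantity comes out as a 24.3 kcal/mol barrier in enthalpy above the reactant at its lowest located minimum at ωB97M-V/def2-TZVP//B3LYP-D3(BJ)/def2-SVP in the gas phase. With all modes harmonic, the free energy version is a 24.7 kcal/mol barrier in free energy (harmonic, 1 atm) above the reactant at its lowest located minimum at ωB97M-V/def2-TZVP//B3LYP-D3(BJ)/def2-SVP in the gas phase. The other standard state has a 24.7 kcal/mol barrier in free energy (harmonic, 1 M) above the reactant at its lowest located minimum at ωB97M-V/def2-TZVP//B3LYP-D3(BJ)/def2-SVP in the gas phase. Treating the low modes separately leaves a 24.5 kcal/mol barrier in free energy (low modes after Grimme, 1 atm) above the reactant at its lowest located minimum at ωB97M-V/def2-TZVP//B3LYP-D3(BJ)/def2-SVP in the gas phase. The same treatment at the other standard state has a 24.5 kcal/mol barrier in free energy (low modes after Grimme, 1 M) above the reactant at its lowest located minimum at ωB97M-V/def2-TZVP//B3LYP-D3(BJ)/def2-SVP in the gas phase.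

Next the geometries stay fixed and only the method for the energy changes. The barrier in electronic energy above the reactant at its lowest located minimum in the gas phase, always with the saddle point and the minima on both sides as optimised at B3LYP-D3(BJ)/def2-SVP, comes to 21.7 kcal/mol at B3LYP-D3(BJ)/def2-SVP, 22.6 kcal/mol at B3LYP/6-31G(d), 24.1 kcal/mol at PBE0-D3(BJ)/def2-SVP and 26.0 kcal/mol at ωB97M-V/def2-TZVP. Two shifts go into my notes beside that. Set against B3LYP-D3(BJ)/def2-SVP, B3LYP/6-31G(d)//B3LYP-D3(BJ)/def2-SVP moves the barrier, counted from the reactant at its lowest located minimum, by 0.9 kcal/mol, which counts as about the same, both in electronic energy in the gas phase. Set against B3LYP-D3(BJ)/def2-SVP, PBE0-D3(BJ)/def2-SVP//B3LYP-D3(BJ)/def2-SVP raises the barrier, counted from the reactant at its lowest located minimum, by 2.4 kcal/mol, both in electronic energy in the gas phase.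

Last, where the step leads. The opening ends with a reaction energy of -2.1 kcal/mol in electronic energy between the minima at the two ends of the path at ωB97M-V/def2-TZVP//B3LYP-D3(BJ)/def2-SVP in the gas phase. The geometry's own method has a reaction energy of -5.7 kcal/mol in electronic energy between the minima at the two ends of the path at B3LYP-D3(BJ)/def2-SVP in the gas phase. The two sides show a reaction energy of -5.5 kcal/mol in electronic energy between the separate, relaxed molecules of the two sides at ωB97M-V/def2-TZVP//B3LYP-D3(BJ)/def2-SVP in the gas phase. The blind forecast of 5.0 kcal/mol for the reaction energy in electronic energy between the separate, relaxed molecules of the two sides at ωB97M-V/def2-TZVP//B3LYP-D3(BJ)/def2-SVP in the gas phase lies 10.5 kcal/mol over the calculated value.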